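Groups on the reacting atoms, read straight off the drawing: `C[C:4](=O)[N:7](C)/[C:5](C)=[N:1]/c1cccc([N+](=O)[O-])c1>>C[C:4](=O)[N:1](c1cccc([N+](=O)[O-])c1)/[C:5](C)=[N:7]/C`.

As drawn, from left to right, this step is a 1,3-shift of an acyl group between the two nitrogens of an amidine.

On the left, N7 has three neighbours: a methyl group, the carbonyl carbon C4 and the amidine carbon C5. C4 belongs to an acetyl group, so besides N7 it carries a methyl group and a carbonyl oxygen. C5 carries a methyl group of its own, a single bond to N7 and a double bond to N1. N1 has two neighbours: C5 and a carbon of a benzene ring. That ring carries a nitro group meta to the point where N1 is attached.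

The two nitrogens differ as drawn, one with a methyl group and one with an aryl ring, so the two sides of the arrow are different molecules, isomers with the same atoms. The three atoms N7, C5 and N1 make up the amidine unit, and C4 is the atom that changes partners.

Four bonds change. C4-N1 forms, a new bond from the carbonyl carbon to the nitrogen that holds the aryl ring. C4-N7 breaks. N7-C5 rises to a double bond. C5-N1 drops to a single bond. The carbonyl oxygen, the methyl groups, the aryl ring and its nitro group all keep their attachments.

What is new in the product, `C/[N:7]=[C:5](\C)[N:1]([C:4](C)=O)c1cccc([N+](=O)[O-])c1`, lies at the two nitrogens: N1 now bears the acetyl group, the aryl ring and C5, while N7 bears its methyl group and a double bond to C5.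

Both barriers count from the reactant at its lowest located minimum, at B3LYP-D3(BJ)/def2-SVP, with geometries and harmonic frequencies of that level, as an ideal gas at 298.15 K and 1 atm; in this class one molecule passes through the saddle point.

A Gibbs free energy of activation adds to the electronic barrier the changes in zero-point energy, thermal enthalpy and, times minus the temperature, entropy.

A correction of -1.2 kcal/mol leads from 29.8 kcal/mol in electronic energy to 28.6 kcal/mol in free energy.

59 reactions counted for the class: a median correction of -1.3 kcal/mol, four in five between -2.1 kcal/mol and -0.5 kcal/mol; here it lies inside that range.

Taking 1.3 kcal/mol off the electronic barrier of each of these reactions gave the one in free energy to within 0.8 kcal/mol in at least four cases in five: the margin to keep.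

Here: 29.8 kcal/mol less 1.3 kcal/mol leaves 28.5 kcal/mol, against 28.6 kcal/mol computed: 0.1 kcal/mol apart, inside the margin.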